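Let us begin with what the drawing shows. Our reactant is `O[C@@H]1[O:2][C@:1]1(O)/[N:3]=[NH+:9]/[CH2-:5]`. C1 and O2 both belong to a three-membered ring, an epoxide, whose third atom is a carbon carrying a hydroxyl group. C1 itself carries a hydroxyl group as well, and it is bonded to N3. N3 is drawn with a double bond to N9, N9 bears H9 and a formal positive charge, and next to it sits C5, a methylene end with a formal negative charge. The product is `OC([OH:2])/[C:1](O)=[N:3]\[N:9]=[CH2:5]`.

What has to happen between the two? H9 leaves nitrogen, so N9-H9 breaks, and O2-H9 forms. The small ring opens: C1-O2 breaks. In the drawn product C1-N3 rises to a double bond, N3-N9 drops to a single bond and C5-N9 rises to a double bond, while O2 ends as a hydroxyl oxygen on the neighbouring carbon. At the saddle point the reacting atoms form a ring of five atoms: C1, O2, H9, N9 and N3.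

Now we need an energy scale, and we fix it once: barriers are counted from the minimum at the reactant end of the path; unless something else is named they are given in electronic energy, in the gas phase, at B3LYP-D3(BJ)/def2-SVP.

How high is the climb for this hydrogen shift with ring opening, and how does the number depend on the level we ask? We go through the levels one after another. On its own geometries the calculation gives a barrier in electronic energy above the minimum at the reactant end of the path at B3LYP-D3(BJ)/def2-SVP in the gas phase that comes to 2.9 kcal/mol. With the dispersion term left out we get a barrier in electronic energy above the minimum at the reactant end of the path at B3LYP/def2-SVP//B3LYP-D3(BJ)/def2-SVP in the gas phase that comes to 3.0 kcal/mol. Next the calculation gives a barrier in electronic energy above the minimum at the reactant end of the path at M06-2X/def2-TZVP//B3LYP-D3(BJ)/def2-SVP in the gas phase that comes to 6.0 kcal/mol. The remaining level yields a barrier in electronic energy above the minimum at the reactant end of the path at ωB97M-V/def2-TZVP//B3LYP-D3(BJ)/def2-SVP in the gas phase that comes to 4.3 kcal/mol.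

And where does the path end? The calculation gives a reaction energy of -35.9 kcal/mol in electronic energy between the minima at the two ends of the path at B3LYP-D3(BJ)/def2-SVP in the gas phase. Beside it stands a reaction energy of -35.4 kcal/mol in electronic energy between the minima at the two ends of the path at B3LYP/def2-SVP//B3LYP-D3(BJ)/def2-SVP in the gas phase. Then we find a reaction energy of -36.0 kcal/mol in electronic energy between the minima at the two ends of the path at M06-2X/def2-TZVP//B3LYP-D3(BJ)/def2-SVP in the gas phase. The remaining entry is a reaction energy of -37.2 kcal/mol in electronic energy between the minima at the two ends of the path at ωB97M-V/def2-TZVP//B3LYP-D3(BJ)/def2-SVP in the gas phase.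

Now the shifts of the barrier, in the same order. For the dispersion term, at B3LYP-D3(BJ)/def2-SVP, in electronic energy, the D3(BJ) dispersion term moves the barrier, counted from the minimum at the reactant end of the path, by 0.2 kcal/mol, which counts as about the same. Set against B3LYP-D3(BJ)/def2-SVP, M06-2X/def2-TZVP//B3LYP-D3(BJ)/def2-SVP raises the barrier, counted from the minimum at the reactant end of the path, by 3.2 kcal/mol, both in electronic energy in the gas phase. Set against B3LYP-D3(BJ)/def2-SVP, ωB97M-V/def2-TZVP//B3LYP-D3(BJ)/def2-SVP raises the barrier, counted from the minimum at the reactant end of the path, by 1.4 kcal/mol, both in electronic energy in the gas phase.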